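Let us begin with what the forecaster could see and what it could not. It could see the structures, the bonds that change, the level, the medium and the question put to it. It could see no number from the calculation: no energy, no length and no bond order. So we put only the drawn step on the board.

Here is the step as drawn: `CN(C)[C@H]1C[C@@H:3]2[C:7](=O)[O:8][C@H:4]1[CH:2]=[CH:5]2>>O=[C:7]=[O:8].CN(C)[C@H]1C[CH:3]=[CH:5][CH:2]=[CH:4]1`.

The step drawn here, read from left to right, is a retro-Diels-Alder loss of carbon dioxide from the bicyclic adduct of a 2-pyrone and an alkene.

Let us read the left side slowly. C3 and C4 are the two bridgeheads of the bicyclic framework, and three bridges run between them. One bridge is the lactone: C7 carries the carbonyl oxygen and sits on C3, and O8 links C7 to C4. A second bridge is the double bond, with C5 on C3 and C2 on C4. The third bridge is a methylene carbon and the carbon that bears the dimethylamino group, and that second carbon sits on C4.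

Now the right side. Two bonds break as drawn, C3-C7 and C4-O8, and C7 leaves with O8 and the carbonyl oxygen as carbon dioxide. In the remaining ring C3-C5 rises to a double bond and C2-C4 rises to a double bond, while C5-C2 drops to a single bond. In the departing unit O8-C7 rises to a double bond. What stays behind is a six-membered carbon ring with two conjugated double bonds and the dimethylamino group still in place.

What can be reasoned from these drawings alone? The forecaster reasoned that two single bonds would have to stretch before the new double bonds paid anything back. It expected that cost to fix the height of the barrier. The forecaster judged the carbon-oxygen bond to be the weaker and the more polar of the two. It argued that the oxygen should stabilize developing charge, so C4-O8 should stretch further than C3-C7 at the transition state. It pictured the ring carbons as partly rehybridized toward the diene at that point. It expected the carbon dioxide unit to stand partway to linear. The forecaster concluded that the transition state should sit centrally between reactant and products. With that the forecaster guessed one figure for the barrier and one length for each breaking bond.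

Now we open the calculation and take the questions one at a time, starting with the energies. Energies are given in electronic energy at ωB97M-V/def2-TZVP//B3LYP-D3(BJ)/def2-SVP in the gas phase and a barrier is counted from the reactant at its lowest located minimum, unless something else is named. Across the whole step the calculation gives a -2.4 kcal/mol reaction energy between the separate, relaxed molecules of the two sides, in electronic energy at ωB97M-V/def2-TZVP//B3LYP-D3(BJ)/def2-SVP in the gas phase.

How high is the climb on the way there? The computed path has a 39.1 kcal/mol barrier above the reactant at its lowest located minimum, in electronic energy at ωB97M-V/def2-TZVP//B3LYP-D3(BJ)/def2-SVP in the gas phase. The blind forecast of 32.0 kcal/mol for the barrier in electronic energy above the reactant at its lowest located minimum at ωB97M-V/def2-TZVP//B3LYP-D3(BJ)/def2-SVP in the gas phase came out 7.1 kcal/mol too low.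

Next come the two breaking bonds, one at a time. How long is the carbon-carbon bond at the transition state? The optimised structures have C3-C7 at 1.52 Å at the reactant end of the path and C3-C7 at 1.79 Å at the transition state. The forecast of 2.05 Å for C3-C7 came out 0.26 Å too long.

And the carbon-oxygen bond? In the same structures we find C4-O8 at 1.45 Å at the reactant end of the path and C4-O8 at 2.20 Å at the transition state. The forecast of 2.20 Å for C4-O8 came out exactly right, which counts as a hit.

Lengths are one measure, and bond orders are a second. Bond orders are Wiberg bond orders in the IAO basis and charges are IAO charges, at B3LYP-D3(BJ)/def2-SVP. Within the ring the structure shows a C3-C5 bond order of 1.28 at the transition state, a C2-C4 bond order of 1.46 and a C5-C2 bond order of 1.43. The departing unit shows an O8-C7 bond order of 1.51. The two breaking bonds show a C3-C7 bond order of 0.58 and a C4-O8 bond order of 0.26.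

How far has each of these two come? C3-C7 has made 38% of its change in bond order, and C4-O8 has made 71% of its change in bond order. On average the two breaking bonds stand at 55% of their change in bond order. Turning to the sequence, along the path C4-O8 changes before C3-C7, and the path has a single stage.

One question remains on the board: the overall look of this structure. The blind forecast that the transition state would be central holds: this is a central transition state.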